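How high is the barrier of this step, `C1C[C:7](=[CH2:9])[C:2]1=[CH2:5].CC/[CH:4]=[N:8]/C>>CC[C@H:4]1[CH2:5][C:2]2=[C:7](CC2)[CH2:9][N:8]1C`, and how far does that number differ from level to level?

Start with the bonds. Two new bonds form: C5-C4 and C9-N8. C5-C2, C7-C9 and C4-N8 each drop to a single bond, and C2-C7 rises to a double bond. The ethyl group stays on C4 and the methyl group stays on N8. The four-membered ring of the diene survives into the product, where it shares an edge with a new six-membered ring.

The step drawn here, read from left to right, is a hetero-Diels-Alder reaction of a diene with a heterodienophile.

At the saddle point the reacting atoms form a ring of six atoms, and its shape is endo. That saddle point and the minima on both sides were optimised at B3LYP-D3(BJ)/def2-SVP. Each other level we meet here is a single point on those same structures.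

Two questions are open, then. How high is the saddle point, and where does the product side lie? And what does each other level give for those two quantities?

Unless something else is named, barriers are counted from the separated molecules and given in electronic energy, in the gas phase, at B3LYP-D3(BJ)/def2-SVP.

The step has a 21.7 kcal/mol barrier in electronic energy above the separated molecules at B3LYP-D3(BJ)/def2-SVP in the gas phase. For the whole step, the calculation finds a reaction energy of -28.1 kcal/mol in electronic energy between the separate, relaxed molecules of the two sides at B3LYP-D3(BJ)/def2-SVP in the gas phase.

Now take the other levels in turn, and start with M06-2X/6-31G(d). This single point yields a 23.3 kcal/mol barrier in electronic energy above the separated molecules at M06-2X/6-31G(d)//B3LYP-D3(BJ)/def2-SVP in the gas phase. Beside it stands a reaction energy of -34.4 kcal/mol in electronic energy between the separate, relaxed molecules of the two sides at M06-2X/6-31G(d)//B3LYP-D3(BJ)/def2-SVP in the gas phase. Set against B3LYP-D3(BJ)/def2-SVP, M06-2X/6-31G(d)//B3LYP-D3(BJ)/def2-SVP raises the barrier, counted from the separated molecules, by 1.6 kcal/mol; both barriers are in electronic energy in the gas phase.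

Then the basis set changes, and we reach M06-2X/def2-TZVP. Here the step has a 26.7 kcal/mol barrier in electronic energy above the separated molecules at M06-2X/def2-TZVP//B3LYP-D3(BJ)/def2-SVP in the gas phase. The whole step comes to a reaction energy of -28.6 kcal/mol in electronic energy between the separate, relaxed molecules of the two sides at M06-2X/def2-TZVP//B3LYP-D3(BJ)/def2-SVP in the gas phase. Set against B3LYP-D3(BJ)/def2-SVP, M06-2X/def2-TZVP//B3LYP-D3(BJ)/def2-SVP raises the barrier, counted from the separated molecules, by 5.0 kcal/mol; both barriers are in electronic energy in the gas phase.

The remaining level is PBE0-D3(BJ)/def2-SVP. Its single point yields a 19.6 kcal/mol barrier in electronic energy above the separated molecules at PBE0-D3(BJ)/def2-SVP//B3LYP-D3(BJ)/def2-SVP in the gas phase. Beside it stands a reaction energy of -38.4 kcal/mol in electronic energy between the separate, relaxed molecules of the two sides at PBE0-D3(BJ)/def2-SVP//B3LYP-D3(BJ)/def2-SVP in the gas phase. Set against B3LYP-D3(BJ)/def2-SVP, PBE0-D3(BJ)/def2-SVP//B3LYP-D3(BJ)/def2-SVP lowers the barrier, counted from the separated molecules, by 2.1 kcal/mol; both barriers are in electronic energy in the gas phase.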